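`C[C@H]1N[C@H]1[C@@H]1[NH:4][CH2:8]1`

The bonds to be made and broken, N4-H8 and C8-H8, stand in the labelled reaction `C[C@H]1N[C@H]1[C@@H]1[NH:4][CH2:8]1>>C[C@H]1N[C@H]1[C@@H]1[NH2+:4][CH-:8]1`. A hydrogen-nitrogen bond forms and a carbon-hydrogen bond breaks: this pattern the step shares with the other members of its class, steps that start from one molecule, all from two public data sets, all recomputed alike. The sorting looks at the changing bonds and at which of them share an atom, at nothing beyond in the molecule; the members hold up to 9 non-hydrogen atoms. The reactant is one neutral molecule built from two three-membered rings, each of two carbons and one nitrogen, joined by a single carbon-carbon bond between ring carbons. The ring that reacts holds N4, C8 and one unlabelled carbon, and that carbon carries the other ring. N4 is bonded to C8 and to the unlabelled carbon and bears one hydrogen. C8 is a methylene carbon, bonded to N4 and to the same unlabelled carbon, and H8 is one of its two hydrogens. The other ring holds a nitrogen bearing one hydrogen and a carbon bearing a methyl group. N4 and C8 are direct neighbours in their ring, and H8 passes from C8 to N4 across that ring bond. In the product, N4 bears two hydrogens, the former H8 among them, and a formal positive charge, while C8 bears a single hydrogen and a formal negative charge. On geometries from B3LYP-D3(BJ)/def2-SVP throughout: electronic energies in the gas phase, with barriers from the minimum at the reactant end of the path. At B3LYP/def2-SVP this step's barrier is 70.4 kcal/mol, at B3LYP-D3(BJ)/def2-SVP 69.9 kcal/mol: a move by -0.5 kcal/mol. Among the 223 steps of its class computed alike the median move is -0.2 kcal/mol; between -0.6 kcal/mol and +0.2 kcal/mol lie eight of ten: this step lies inside that span. The class's median move is small, -0.2 kcal/mol, so it is the allowance that counts; the barrier at B3LYP-D3(BJ)/def2-SVP of a next step computed alike is estimated by its barrier at B3LYP/def2-SVP with the class's median added, give or take 0.4 kcal/mol: in the class itself that held for eight of ten or more of the steps. This step's own barriers, 70.4 kcal/mol at B3LYP/def2-SVP and 69.9 kcal/mol at B3LYP-D3(BJ)/def2-SVP, differ by 0.5 kcal/mol; once the median is added the distance is 0.3 kcal/mol (the sum: 70.2 kcal/mol): within the allowance. This step is itself among the 223 steps counted.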